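Question: what does the step `CC(O)[NH:1][O:6][CH3:3]>>C[C@H](O)[N@@H+:1]([O-:6])[CH3:3]` do to its bonds, and how is its barrier corrected between two kinds of energy, here and in a further step of its class?

A carbon-nitrogen bond forms and a carbon-oxygen bond breaks: this step and the other members of its class, steps that start from one molecule, taken from two public data sets and computed anew, share this pattern of bonds. Membership goes by the changing bonds and by which of them share an atom, not by what else the molecule bears; the largest member has 10 non-hydrogen atoms.

As drawn, N1 of the reactant carries one hydrogen and a carbon that bears a hydroxyl group, a methyl group and a hydrogen. O6 stands between N1 and C3, and C3 is a methyl carbon with three hydrogens. The reactant is an open chain of six non-hydrogen atoms, with no ring and no formal charge on any atom. Two bonds change in this step. C3-O6 breaks, which takes the methyl group off O6, and C3-N1 forms, which places that same methyl group on N1. In the product, N1 bears four different substituents, C3 among them, and a formal positive charge, while O6 has N1 as its single neighbour and a formal negative charge. The product as drawn also specifies a configuration at N1 and at the carbon with the hydroxyl group, which the reactant leaves open.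

B3LYP-D3(BJ)/def2-SVP, gas phase, for energies, geometries and harmonic frequencies alike; in this class one molecule passes through the saddle point, and both barriers count from the minimum at the reactant end of the path. To the electronic barrier is added the change in zero-point energy, the energy that a molecule's vibrations keep even at absolute zero. This step's barrier is 74.9 kcal/mol in electronic energy and 73.0 kcal/mol with zero-point energy: a correction of -1.9 kcal/mol. In the 111 steps counted for this class the median correction is -1.9 kcal/mol, four in five from -2.2 kcal/mol to -1.4 kcal/mol; this step's correction lies inside that range. To estimate a further step of this class, take 1.9 kcal/mol off its electronic barrier and expect to be within 0.5 kcal/mol, as for at least four in five counted steps. Here: 74.9 kcal/mol less 1.9 kcal/mol leaves 73.0 kcal/mol, against 73.0 kcal/mol computed: 0.0 kcal/mol apart, inside the margin.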